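What did the forecaster have to go on? Only the two drawn molecules, the drawn product, and the list of bonds that change; no energy, no length, no bond order. To fix the names, partner A is `CO[c:1]1[cH:2][cH:7][cH:5]o1`, which bears C1, C2, C5 and C7, and partner B is `[CH2:4]=[CH:6]C(=O)C(F)(F)F`, which bears C4 and C6. In partner A the methoxy group stands on C1, and the ring oxygen joins C1 and C5. In partner B the methylene end is C4, and C6 carries the trifluoroacetyl group. The new bonds are C1-C4 and C5-C6, and the reacting atoms make a ring of six atoms at the saddle point, in the exo arrangement, with the carbonyl group of partner B s-cis to the C4-C6 double bond. In the drawn product C2-C7 rises to a double bond, while C1-C2, C5-C7 and C4-C6 drop to single bonds, and the oxygen spans the new carbon ring as a bridge.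

From these drawings the forecaster reasoned that partner A should be a good donor, fed by the methoxy group and the ring oxygen. It thought that the trifluoromethyl ketone would pull density out of the alkene, so that C4 should be the most electrophilic site. The forecaster judged the pairing of C4 with the methoxy-bearing carbon to be the poorer orientation for matching charges, and it expected this to add somewhat to the barrier. The forecaster assumed that the exo and s-cis arrangement would add nothing of weight, and it expected a moderate barrier. For the geometry, the forecaster pictured C1-C4 as the shorter and more developed of the two new bonds. It expected positive charge to gather on C2, C7 and C5 with support from the ring oxygen, so that C5-C6 would lag. The forecaster thought that the cost of breaking up the furan ring would be felt only in part, so the transition state should be early.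

Which length has to be known at the outset? That of the bond to the methoxy-bearing carbon. The optimised saddle point has a C1-C4 distance of 1.92 Å at the transition state. The forecast of 2.08 Å for C1-C4 is 0.16 Å longer than the calculated value. And the other new bond? The same structure shows a C5-C6 distance of 2.40 Å. On this second distance, the forecast of 2.55 Å for C5-C6 is 0.15 Å longer than the calculated value and counts as a hit.

Distances alone do not tell how far a bond has come, and a measure of bonding is needed; here bond orders are Wiberg bond orders in the IAO basis and charges are IAO charges, at B3LYP-D3(BJ)/def2-SVP. By that measure C1-C4 has made 56% of its change in bond order at the transition state, while C5-C6 has made 29% of its change in bond order. What does this give for the pair? In the calculation the two forming bonds have made 43% of their change in bond order on average. As to where the saddle point lies on the path, the blind forecast that the transition state would be early does not hold: this is a central transition state.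

How high is the climb? An energy needs its convention stated once: the level is ωB97M-V/def2-TZVP//B3LYP-D3(BJ)/def2-SVP in the gas phase and the energies are given in electronic energy, unless something else is named; a barrier is counted from the separated molecules. The calculation finds a 13.5 kcal/mol barrier in electronic energy above the separated molecules at ωB97M-V/def2-TZVP//B3LYP-D3(BJ)/def2-SVP in the gas phase. For that height, the blind forecast of 14.0 kcal/mol for the barrier in electronic energy above the separated molecules at ωB97M-V/def2-TZVP//B3LYP-D3(BJ)/def2-SVP in the gas phase lies 0.5 kcal/mol over the calculated value and counts as a hit.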